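A: Begin with the region in which the bonds change. At the saddle point two of the reacting atoms form a ring of three atoms with the bridging oxygen. The reactant is `CC(C)[C:8]12O[N:5]1[C:9](O)=[CH:7]2`. There C8 is bonded to N5 and to the ring oxygen, and N5 is bonded to that oxygen as well. C8 also carries the isopropyl group.

B: And the second ring?

A: It runs through C8, N5, C9 and C7 and shares the C8-N5 bond with the small one. C9 bears the hydroxyl group and is drawn with a double bond to C7.

B: Which bond has to go to reach `CC(C)[c:8]1o[n:5][c:9](O)[cH:7]1`?

A: C8-N5 breaks. The two fused rings then merge into one ring of five atoms, in which the oxygen still links C8 and N5.

B: One bond as drawn, then. How high is the barrier, and how much does the number move when the level changes?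

A: The convention comes before any energy: the level is B3LYP-D3(BJ)/def2-SVP in the gas phase and the energies are given in electronic energy, unless something else is named; a barrier is counted from the minimum at the reactant end of the path. The saddle point and the minima on both sides were optimised there, and every other level is a single point on those structures.

B: Give me the shifts before the barriers. What happens when the same method is taken without its dispersion term?

A: The calculation gives this much: in electronic energy in the gas phase, the change from B3LYP-D3(BJ)/def2-SVP to B3LYP/def2-SVP//B3LYP-D3(BJ)/def2-SVP moves the barrier, counted from the minimum at the reactant end of the path, by 0.2 kcal/mol, which counts as about the same.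

B: Next the two levels with the triple-zeta basis set. What does the step to the Minnesota level do?

A: Here the calculation says that in electronic energy in the gas phase, the change from B3LYP-D3(BJ)/def2-SVP to M06-2X/def2-TZVP//B3LYP-D3(BJ)/def2-SVP raises the barrier, counted from the minimum at the reactant end of the path, by 1.9 kcal/mol.

B: And the range-separated one?

A: For that step the calculation finds that in electronic energy in the gas phase, the change from B3LYP-D3(BJ)/def2-SVP to ωB97M-V/def2-TZVP//B3LYP-D3(BJ)/def2-SVP moves the barrier, counted from the minimum at the reactant end of the path, by 0.7 kcal/mol, which counts as about the same.

B: Now the barriers themselves, in the same order of levels.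

A: According to the calculation, keeping the structures of the saddle point and of the minima on both sides as B3LYP-D3(BJ)/def2-SVP gave them, the barrier in electronic energy above the minimum at the reactant end of the path in the gas phase is 20.6 kcal/mol at B3LYP-D3(BJ)/def2-SVP, 20.8 kcal/mol at B3LYP/def2-SVP, 22.5 kcal/mol at M06-2X/def2-TZVP and 21.3 kcal/mol at ωB97M-V/def2-TZVP.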